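Start with what sits around the reacting atoms in `C[CH2:9][OH:6].N#Cc1cccc(C[CH:1]=[O:7])c1>>C[CH:9]=[O:6].N#Cc1cccc(C[CH2:1][OH:7])c1`. On the alcohol, C9 carries a methyl group, the hydroxyl oxygen O6 and the hydrogen H9, and O6 holds H6. On the aldehyde, C1 is doubly bonded to O7 and bears a methylene group. That methylene joins it to a benzene ring, and a cyano group stands meta to the methylene on this ring.

As drawn, from left to right, this step is an uncatalysed transfer of two hydrogens from an alcohol to a carbonyl group.

Reading the two sides against each other, H9-C9 breaks and H9-C1 forms, while O6-H6 breaks and H6-O7 forms. C9-O6 rises to a double bond, and C1-O7 drops to a single bond. The alcohol side ends as an aldehyde and the aldehyde side ends as an alcohol.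

The saddle point and the minima on both sides were optimised at B3LYP-D3(BJ)/def2-SVP, and every other level here is a single point on those same structures. How high is the barrier for this step, and how far does the number differ from level to level? What does each level give for the energy between the two sides?

Here the level is B3LYP-D3(BJ)/def2-SVP in the gas phase, energies are told in electronic energy and a barrier is measured from the separated molecules, save where something else is named. On the geometry's own level, the step has an 18.1 kcal/mol barrier above the separated molecules, in electronic energy at B3LYP-D3(BJ)/def2-SVP in the gas phase. The single point with another basis set gives a 22.8 kcal/mol barrier above the separated molecules, in electronic energy at B3LYP-D3(BJ)/def2-TZVP//B3LYP-D3(BJ)/def2-SVP in the gas phase. The single point with another functional and another basis set gives a 24.5 kcal/mol barrier above the separated molecules, in electronic energy at M06-2X/6-31G(d)//B3LYP-D3(BJ)/def2-SVP in the gas phase.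

Now the two sides of the equation. The geometry's own level gives a reaction energy of -3.2 kcal/mol between the separate, relaxed molecules of the two sides, in electronic energy at B3LYP-D3(BJ)/def2-SVP in the gas phase. The single point with another basis set gives a reaction energy of -2.5 kcal/mol between the separate, relaxed molecules of the two sides, in electronic energy at B3LYP-D3(BJ)/def2-TZVP//B3LYP-D3(BJ)/def2-SVP in the gas phase. The remaining single point gives a reaction energy of -3.2 kcal/mol between the separate, relaxed molecules of the two sides, in electronic energy at M06-2X/6-31G(d)//B3LYP-D3(BJ)/def2-SVP in the gas phase.

How far apart do the barriers stand, counted against the level that found the structures? Taking the change of basis set first, going from B3LYP-D3(BJ)/def2-SVP to B3LYP-D3(BJ)/def2-TZVP//B3LYP-D3(BJ)/def2-SVP, in electronic energy in the gas phase, raises the barrier, counted from the separated molecules, by 4.7 kcal/mol. Then, for the change of both functional and basis set, going from B3LYP-D3(BJ)/def2-SVP to M06-2X/6-31G(d)//B3LYP-D3(BJ)/def2-SVP, in electronic energy in the gas phase, raises the barrier, counted from the separated molecules, by 6.4 kcal/mol.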